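Which bonds have to be made and broken on the way across `Fc1cc(F)cc([C:9]2(c3cc(F)cc(F)c3)[N:2]=[N:7][CH2:3][S:4]2)c1>>Fc1cc(F)cc([C-:9](c2cc(F)cc(F)c2)[S+:4]=[CH2:3])c1.[N:2]#[N:7]`?

As drawn, from left to right, this step is a loss of dinitrogen from a 2,5-dihydro-1,3,4-thiadiazole to a reactive thiocarbonyl ylide, which goes on to a thiirane in the Barton-Kellogg olefination.

Two bonds break, C3-N7 and N2-C9, and both belong to the five-membered ring of the reactant. None forms between atoms that were apart.

What surrounds those two bonds in the reactant? The ring runs from C9 to N2, N7, C3 and S4, and S4 closes it back onto C9. A double bond joins N2 and N7. Besides N2 and S4, C9 carries two aryl groups and has no hydrogen. Each aryl group is a phenyl ring with fluorine at both meta positions. C3 is a methylene carbon between N7 and S4.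

What becomes of the two nitrogen atoms? Cut from C3 and from C9, N2 and N7 form a molecule of their own, and N7-N2 rises to a triple bond.

What is drawn for the remaining atoms? They make an open chain with S4 in the middle, C3 at the methylene end and C9 at the other. C3-S4 rises to a double bond. The drawing puts a formal positive charge on S4 and a formal negative charge on C9, which now has three bonds, one to S4 and one to each aryl group.

The geometries are those optimised in the gas phase, and a solvent model enters by single-point energies on them; as its zero a barrier has the reactant at its lowest located minimum; one level serves throughout, B3LYP-D3(BJ)/def2-SVP, and the energies are electronic.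

The barrier of this step is 20.8 kcal/mol in a conductor-like polarizable continuum model of acetonitrile, 21.9 kcal/mol in the SMD (solvation model based on density) continuum model of acetonitrile; the shift with the change of model is +1.1 kcal/mol.

Taking the 33 counted steps of the class together, this change of model moves the barrier by +0.9 kcal/mol in the median; +0.4 kcal/mol to +1.2 kcal/mol covers eight of ten steps; this step is one of the counted; it lies within that span.

Where a further step of this class comes in, the barrier in the SMD model of acetonitrile is estimated as the one in the conductor-like model of acetonitrile plus 0.9 kcal/mol; the margin that goes with the estimate is 0.5 kcal/mol, the farthest that the span runs from its median; no error of a continuum model is in that margin, only the spread of the shift; the margin of this class is larger than half of its median shift (0.5 kcal/mol against 0.9 kcal/mol): in eight of ten counted steps the barrier shifts the same way, by +0.4 kcal/mol at one end and +1.2 kcal/mol at the other.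

For the step at hand, 20.8 kcal/mol plus 0.9 kcal/mol gives 21.7 kcal/mol; the barrier computed in the SMD model of acetonitrile is 21.9 kcal/mol, so that 0.2 kcal/mol lies between the two, inside the margin; had nothing been added, 1.1 kcal/mol would lie between the two.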